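In `C=C[N:1]=[N+:4]=[N-:7].CC(C)OC[C:3]#[CH:5]>>C=C[n:1]1[n:4][n:7][cH:5][c:3]1COC(C)C`, two bonds have to be made and none breaks outright: N1-C3 forms between the azide nitrogen that carries the vinyl group and the internal alkyne carbon, and N7-C5 forms between the terminal azide nitrogen and the alkyne carbon that bears hydrogen. One molecule is a vinyl azide, whose three nitrogens make an unbranched chain: N1 is bonded to a carbon of the vinyl group, N4 in the middle has only its two nitrogen neighbours and a formal positive charge, and N7 at the end has a formal negative charge. The other molecule is an ether with a terminal triple bond, C3-C5. Its end carbon, C5, carries one hydrogen, while C3 carries a methylene group whose oxygen bears an isopropyl group. The product holds a new five-membered ring of three nitrogens and two carbons. In it, C3-C5 is a ring bond, and the formal charges drawn on N4 and N7 are gone.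

This reaction's class has a card (the numbers of one class's reactions, counted together), which rests on 52 reactions of our own computing; each is, as drawn, a 1,3-dipolar cycloaddition of an azide to an alkyne; without exception they pair an azide with a terminal alkyne; of each the card counts the path that bonds the substituted carbon of the alkyne to the substituted nitrogen of the azide. The card's members are told apart by the group on the azide's nitrogen and the group on the methylene carbon beside a terminal triple bond; no other drawn feature differs among them. All energies here are electronic, at ωB97M-V/def2-TZVP//B3LYP-D3(BJ)/def2-SVP in the gas phase, and a barrier is measured from the separated molecules. On the card the middle eight tenths of the barriers run from 16.4 kcal/mol to 19.3 kcal/mol, around a median of 18.0 kcal/mol. The card's test on itself: each member is left out in turn and given the median of the others; the mean absolute error is 1.1 kcal/mol, and 88% of the estimates lie within two kcal/mol. Without this reaction in the count the card's median, its estimate, is 18.0 kcal/mol. Computed for this reaction itself, the barrier is 18.0 kcal/mol. Against the card's middle eight tenths this barrier lies inside the span. The estimate came out exactly right, to the tenth; the card's mean error is 1.1 kcal/mol. At the saddle point, in eight of ten of the card's reactions N1-C3 measures between 2.20 Å and 2.25 Å; the card's estimate is 2.23 Å, the calculated length 2.22 Å; in eight of ten of the card's reactions N7-C5 measures between 2.10 Å and 2.16 Å; the card's estimate is 2.12 Å, the calculated length 2.14 Å. Which of the two forming bonds is the longer, the estimate has right: N1-C3.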